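In `C[S@@:9](=[O:8])[C:7]1([CH3:6])CCCCCC1>>C[S:9][OH:8].C1CCC[C:7](=[CH2:6])CC1` the bonds to be made and broken are these: H6-O8 forms, while H6-C6 and C7-S9 break. The step drawn here, read from left to right, is a sulfoxide syn elimination. The reactant, `C[S@@:9](=[O:8])[C:7]1([CH3:6])CCCCCC1`, is a sulfoxide. Its sulfur, S9, carries a methyl group, the oxygen O8 and the ring carbon C7, and it is drawn with a defined configuration. C7 belongs to a saturated seven-membered carbon ring; beside S9 and its two ring neighbours it carries the methyl carbon C6, and it bears no hydrogen. H6 is one of the three hydrogens on C6, and it passes from C6 to O8. The sulfur-oxygen bond, drawn double in the reactant, is drawn single in the product. The step gives two molecules. One is `C[S:9][OH:8]`, methanesulfenic acid, in which O8 and H6 form a hydroxyl group on S9 and no configuration is drawn at sulfur. The other is `[CH2:6]=[C:7]1CCCCCC1`, methylenecycloheptane, in which C6-C7 rises to a double bond, with C6 as its methylene end. The barriers told here are electronic energies, all at B3LYP-D3(BJ)/def2-SVP; the structures are the gas-phase ones throughout, and a solvent model is laid on them in single-point calculations; each barrier stands above the reactant at its lowest located minimum. In a conductor-like polarizable continuum model of acetonitrile this step's barrier is 24.7 kcal/mol; in the SMD (solvation model based on density) continuum model of acetonitrile it is 23.9 kcal/mol, a shift of -0.8 kcal/mol with the change of model. Across the 117 steps counted in this class, a median shift of -0.7 kcal/mol is found, and a span of -1.0 kcal/mol to -0.4 kcal/mol for eight of ten; this step does not belong to those counted and lies within that span. Should a further step of the class come up, the barrier in the SMD model of acetonitrile is estimated as the one in the conductor-like model of acetonitrile less 0.7 kcal/mol; the margin that goes with the estimate is 0.3 kcal/mol, the span's greatest distance from the median; the margin tells how well the one model's barrier can stand in for the other's, nothing on either model's accuracy. On the present step 24.7 kcal/mol less 0.7 kcal/mol comes out at 24.0 kcal/mol, beside 23.9 kcal/mol computed in the SMD model of acetonitrile, and that leaves 0.1 kcal/mol, inside the margin; the barrier in the conductor-like model of acetonitrile, left as it is, lies 0.8 kcal/mol from the value computed in the SMD model of acetonitrile. On the same geometries the more reliable ωB97M-V/def2-TZVP puts this step's gas-phase barrier 13.3 kcal/mol higher than B3LYP-D3(BJ)/def2-SVP does.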